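Two bonds have to break in `COc1ccc(-c2cc[c:9]3c(c2)[c:5]([C:10](=[O:1])[O-:4])[n:6][o:7]3)cc1>>COc1ccc(-c2cc[c:9]([O-:7])c([C:5]#[N:6])c2)cc1.[C:10](=[O:1])=[O:4]`: C10-C5, which joins the carboxylate carbon to the ring, and N6-O7, the link between nitrogen and oxygen in the ring. No new bond between separate atoms is drawn. As drawn, from left to right, this step is a Kemp decarboxylation, in which a 1,2-benzisoxazole-3-carboxylate loses carbon dioxide as the N-O bond breaks, drawn as one step.

The reactant holds a five-membered ring fused to a benzene ring, and the methoxyphenyl group stands untouched on both sides of the arrow. C5 carries the carboxylate group and is drawn double to N6, while O7 is bonded to N6 and to the ring carbon C9. The formal negative charge stands on O4 on the left and on O7 on the right. In the products, C10 departs with O1 and O4 as carbon dioxide, and O4-C10 rises to a double bond. C5-N6 is drawn as the triple bond of a cyano group on the remaining ring.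

How high is the saddle point between these two ends? How much does that height vary with the kind of energy quoted for it? And where do the products lie relative to the reactant?

The setting, unless another is named: electronic energy, ωB97M-V/def2-TZVP//B3LYP-D3(BJ)/ma-def2-SVP (with p functions on hydrogen), a conductor-like polarizable continuum model of acetonitrile, with a barrier measured from the reactant at its lowest located minimum; the geometries were optimised in that medium too. The reactant and the saddle point stay the same throughout what comes next, and only the kind of energy changes from one sentence to another.

Bare electronic energy gives a barrier that comes to 28.5 kcal/mol above the reactant at its lowest located minimum, in electronic energy at ωB97M-V/def2-TZVP//B3LYP-D3(BJ)/ma-def2-SVP (with p functions on hydrogen) in a conductor-like polarizable continuum model of acetonitrile. Zero-point energy is the vibrational energy that a molecule keeps even in its vibrational ground state. With that term, the same saddle point has a barrier that comes to 25.6 kcal/mol above the reactant at its lowest located minimum, in electronic energy with zero-point energy at ωB97M-V/def2-TZVP//B3LYP-D3(BJ)/ma-def2-SVP (with p functions on hydrogen) in a conductor-like polarizable continuum model of acetonitrile. Enthalpy comes next, with a barrier that comes to 26.1 kcal/mol above the reactant at its lowest located minimum, in enthalpy at ωB97M-V/def2-TZVP//B3LYP-D3(BJ)/ma-def2-SVP (with p functions on hydrogen) in a conductor-like polarizable continuum model of acetonitrile. The step then shows a barrier that comes to 25.0 kcal/mol above the reactant at its lowest located minimum, in free energy (harmonic, 1 atm) at ωB97M-V/def2-TZVP//B3LYP-D3(BJ)/ma-def2-SVP (with p functions on hydrogen) in a conductor-like polarizable continuum model of acetonitrile. The treatment of low modes after Grimme brings a barrier that comes to 25.1 kcal/mol above the reactant at its lowest located minimum, in free energy (low modes after Grimme, 1 atm) at ωB97M-V/def2-TZVP//B3LYP-D3(BJ)/ma-def2-SVP (with p functions on hydrogen) in a conductor-like polarizable continuum model of acetonitrile. The change of standard state comes with a barrier that comes to 25.1 kcal/mol above the reactant at its lowest located minimum, in free energy (low modes after Grimme, 1 M) at ωB97M-V/def2-TZVP//B3LYP-D3(BJ)/ma-def2-SVP (with p functions on hydrogen) in a conductor-like polarizable continuum model of acetonitrile.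

The step ends with a reaction energy of -24.7 kcal/mol between the minima at the two ends of the path, in electronic energy at B3LYP-D3(BJ)/ma-def2-SVP (with p functions on hydrogen) in a conductor-like polarizable continuum model of acetonitrile. It also has a reaction energy of -25.7 kcal/mol between the minima at the two ends of the path, in electronic energy at ωB97M-V/def2-TZVP//B3LYP-D3(BJ)/ma-def2-SVP (with p functions on hydrogen) in a conductor-like polarizable continuum model of acetonitrile.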